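`C[C@@:4]1(CO)[CH:5]=[CH:6][CH2:3]1`

Which bonds have to be made and broken among the labelled atoms C3, C4, C5 and C6 of `C[C@@:4]1(CO)[CH:5]=[CH:6][CH2:3]1>>C/[C:4](CO)=[CH:5]/[CH:6]=[CH2:3]`? The step drawn here, read from left to right, is an electrocyclic ring opening of a cyclobutene.

Take the left side first. You have a four-membered ring of carbons, and you can walk round it like this: C3 is a methylene carbon joined to C4 and C6; C4 is a saturated carbon joined to C3 and C5; C5 and C6 each bear one hydrogen and share the double bond of the ring. What sits on C4 beyond the ring? A methyl group and a hydroxymethyl group. With the two different ring paths, that gives C4 four different substituents, so C4 is a stereocentre as drawn. C3, C5 and C6 bear hydrogen alone beyond the ring bonds.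

Now the changes. One bond breaks: C4-C3, the ring bond between the substituted carbon and the methylene carbon. C4-C5 rises to a double bond. C6-C3 rises to a double bond. C5-C6 drops to a single bond. Do any two atoms become bonded that were apart on the left? No, all four changes fall on pairs already joined. The methyl and hydroxymethyl groups keep all their bonds.

What is new on the right? The ring is gone, and you have an open chain with two double bonds, joined through C5-C6. C3 is now a methylene end. C4 is a doubly bonded carbon bearing the methyl and hydroxymethyl groups, and as drawn the methyl group stands trans to C6 across C4-C5.

Both barriers are electronic energies in the gas phase, counted from the reactant at its lowest located minimum, on geometries from B3LYP-D3(BJ)/def2-SVP. At M06-2X/def2-TZVP this step's barrier is 37.2 kcal/mol, at ωB97M-V/def2-TZVP 37.3 kcal/mol: a move by +0.1 kcal/mol. In its class, 208 steps computed alike, the same change comes to +0.3 kcal/mol in the median and to between 0.0 kcal/mol and +0.9 kcal/mol in eight of ten: this step lies inside that span. Between M06-2X/def2-TZVP and ωB97M-V/def2-TZVP the class's median move is small, +0.3 kcal/mol: on a next step of this class computed alike it is the allowance that counts: 0.6 kcal/mol around the barrier at M06-2X/def2-TZVP with the median added, as in eight of ten or more of these steps. Tried on this step: 37.5 kcal/mol expected, 37.3 kcal/mol found at ωB97M-V/def2-TZVP: off by 0.2 kcal/mol, inside the allowance.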